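The question is how high the barrier lies, and what the transition state looks like, in the rearrangement `C[C@H:4]([C:2]#N)[C@@H:3](O)[O:7]O>>C[C@@H:4]([O:7]O)[C@H:3](O)[C:2]#N`.

The forecaster reasoned that two groups on adjacent carbons would trade places in one concerted motion. The forecaster pictured both groups bridging C3 and C4 at once, one above and one below. In the structures as drawn, C4 bears the methyl group and the cyano group, and C3 bears the hydroxyl group and the hydroperoxy group. In the product the cyano group stands on C3 and the hydroperoxy group on C4. C3-C2 and C4-O7 form, while C4-C2 and C3-O7 break.

The forecaster argued that such a double shift would be costly because two strong single bonds would be stretched at the same time. The forecaster thought that neither migrating group could stabilise the bridge well. The cyano group was thought to be a poor migrating group, and the hydroperoxy oxygen was expected to resist partial positive character. The hydroxyl group on C3 and the methyl group on C4 were expected to help slightly. The forecaster concluded that these aids would be small against two simultaneous cleavages, and that the barrier should be set mainly by those cleavages.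

For the geometry, the forecaster reasoned that exchanging one carbon-carbon bond for another and one carbon-oxygen bond for another should keep the transition state balanced. The breaking C4-C2 bond was expected to be stretched, and the forming C4-O7 bond was expected to stand at a slightly shorter distance, given the shorter equilibrium carbon-oxygen bond. The forecaster expected a small overall energy change, and that change should place the transition state centrally between the two ends.

The answer begins with the height of the climb, where energies are given in electronic energy at ωB97M-V/def2-TZVP//B3LYP-D3(BJ)/def2-SVP in the gas phase, unless something else is named, and a barrier is counted from the minimum at the reactant end of the path. The calculation gives a barrier in electronic energy above the minimum at the reactant end of the path at ωB97M-V/def2-TZVP//B3LYP-D3(BJ)/def2-SVP in the gas phase that comes to 96.2 kcal/mol. The blind forecast of 52.0 kcal/mol for the barrier in electronic energy above the minimum at the reactant end of the path at ωB97M-V/def2-TZVP//B3LYP-D3(BJ)/def2-SVP in the gas phase was 44.2 kcal/mol too low. Next comes a reaction energy in electronic energy between the minima at the two ends of the path at ωB97M-V/def2-TZVP//B3LYP-D3(BJ)/def2-SVP in the gas phase that comes to 10.4 kcal/mol. At this level, that is further uphill than the small energy change the forecaster expected.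

The saddle point has a single imaginary frequency of 741i cm-1, and the reacting atoms form a ring of four atoms there. The path runs in one stage. The reactant has C4-C2 at 1.47 Å at the reactant end of the path and C3-O7 at 1.41 Å. For the bond leaving C4, the optimised structure has C4-C2 at 2.26 Å at the transition state. The forecast of 2.00 Å for C4-C2 was 0.26 Å too short. The new bond to that same carbon appears as C4-O7 at 1.89 Å. The forecast of 1.95 Å for C4-O7 was 0.06 Å too long, which counts as a hit. The other two bonds of the ring stand with C3-C2 at 2.35 Å and C3-O7 at 2.01 Å. The new bonds finish with C3-C2 at 1.48 Å at the product end of the path and C4-O7 at 1.42 Å.

How far has each bond come? Here charges are IAO charges and bond orders are Wiberg bond orders in the IAO basis, at B3LYP-D3(BJ)/def2-SVP. The bond order of C4-C2 at the transition state, 0.26, and that of C3-O7, 0.29, are about the same, and the bond order of C3-C2 at the transition state, 0.16, is smaller than that of C4-O7, 0.41. C4-C2 has covered 75% of the way to its product bond order at the transition state, and C3-O7 has covered 72% of the way to its product bond order. On the forming side, C4-O7 has covered 42% of the way to its product bond order, and C3-C2 has covered 15% of the way to its product bond order. Along the path C3-O7 and C4-C2 change together, and along the path C3-C2 lags behind C4-C2. The migrating carbon goes from C2 with a charge of 0.13 e at the reactant end of the path to C2 with a charge of -0.26 e at the transition state. Over all four bonds, the four forming and breaking bonds have made 51% of their change in bond order on average, with a synchronicity of 0.71 at the transition state. The blind forecast that the transition state would be central holds: this is a central transition state.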